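Note to self, read the groups off the drawing: `C[Se@:3](=[O:7])[CH2:1][CH2:4]c1ccco1>>C[Se:3][OH:7].c1coc([CH:4]=[CH2:1])c1`. As drawn, from left to right, this step is a selenoxide syn elimination. Se3 carries three things: a methyl group, O7 as a double-bonded oxygen, and the methylene carbon C1. C1 is bonded to C4, a second methylene carbon, and C4 holds the furan ring at the ring carbon next to the ring oxygen. H4 is one of the two hydrogens on C4. Se3 is a stereocentre as drawn, and the products have none. The right side has two molecules: methylselenenic acid, with the methyl group, Se3, O7 and H4 in a chain, and vinylfuran, with C4 and C1 as its vinyl group. H4 passes from C4 to O7: the H4-O7 bond forms and the C4-H4 bond breaks. The C1-Se3 bond breaks in the same step. C4-C1 rises to a double bond, and Se3-O7 drops to a single bond. At the saddle point the reacting atoms form a ring of five atoms: Se3, O7, H4, C4 and C1. No structure was relaxed in a solvent model: each such model acts on the gas-phase geometries as they are; the zero of every barrier is the reactant at its lowest located minimum; barriers are told in electronic energy, at B3LYP-D3(BJ)/def2-SVP. For this step the calculation gives a barrier of 15.8 kcal/mol in the gas phase and of 17.1 kcal/mol in a conductor-like polarizable continuum model of toluene: a change of +1.3 kcal/mol. Among the steps counted for the class, 134 in all, the same change of medium shifts the barrier by +1.1 kcal/mol in the median, and by +0.4 kcal/mol to +1.5 kcal/mol in eight of ten; this step is one of the counted; it lies within that span. As for a further step of this class, the estimate of the barrier in the conductor-like model of toluene is the value in the gas phase plus 1.1 kcal/mol; the margin that goes with the estimate is 0.7 kcal/mol, the farthest that the span runs from its median; the margin is on the shift alone, not on how true the continuum model is; at 0.7 kcal/mol the margin is over half of the median's 1.1 kcal/mol: the rule says which way the barrier shifts rather than how far. For the step at hand, 15.8 kcal/mol plus 1.1 kcal/mol gives 16.9 kcal/mol, and the calculation in the conductor-like model of toluene has 17.1 kcal/mol; the two lie 0.2 kcal/mol apart, inside the margin; the barrier in the gas phase, left as it is, lies 1.3 kcal/mol from the value computed in the conductor-like model of toluene. B3LYP-D3(BJ)/def2-SVP puts this step's gas-phase barrier too low: on the same geometries ωB97M-V/def2-TZVP gives 23.1 kcal/mol.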